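Start with the drawing: `C[O:1][C:9]1(CC2CC2)[N:8]=[N:5]1` has a three-membered ring made of one carbon and two nitrogens, and the two nitrogens are joined by a double bond. The ring carbon, C9, carries two groups: a methoxy group through O1, and a cyclopropylmethyl group. The nitrogens N8 and N5 carry nothing else. The step as drawn is `C[O:1][C@@:9]1(CC2CC2)[N:8]=[N:5]1>>C[O:1][C:9]CC1CC1.[N:8]#[N:5]`. The step drawn here, read from left to right, is a loss of dinitrogen from a diazirine to a carbene.

Reading the two sides, C9-N8 and C9-N5 both break, and the N8-N5 double bond ends as the triple bond of dinitrogen. C9 keeps its two groups. The bond from O1 to C9 is drawn single on both sides. Anyone planning to use this reagent has plain questions. How far have the two ring bonds stretched at the saddle point? Does the oxygen on C9 take any part? Does C9 pick up electrons on the way? How high is the climb, and where does the step end?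

The optimised reactant has a C9-N8 distance of 1.46 Å at the reactant end of the path and a C9-N5 distance of 1.45 Å. At the saddle point the structure shows lengths of 2.01 Å for C9-N8 and 1.71 Å for C9-N5 at the transition state. Charges are IAO charges and bond orders are Wiberg bond orders in the IAO basis, at B3LYP-D3(BJ)/def2-SVP. Those two ring bonds stand at a C9-N8 bond order of 0.53 at the transition state and a C9-N5 bond order of 0.68. C9-N8 stands at 44% of its change in bond order, and C9-N5 stands at 28% of its change in bond order. The two breaking bonds have made 36% of their change in bond order on average. This is an early transition state. The path runs in one stage.

Now the neighbours of the breaking bonds. The nitrogen pair has an N8-N5 bond order of 2.32 at the transition state, and the link to the methoxy oxygen has an O1-C9 bond order of 1.24. As for electrons, the ring carbon C9 holds 0.33 e on C9 at the reactant end of the path, and then 0.15 e on C9 at the transition state.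

Next comes the cost of the step. The level is ωB97M-V/def2-TZVP//B3LYP-D3(BJ)/def2-SVP in the gas phase and the energies are given in free energy (low modes after Grimme, 1 atm), unless something else is named; a barrier is counted from the reactant at its lowest located minimum. The calculation gives a 27.7 kcal/mol barrier in free energy (low modes after Grimme, 1 atm) above the reactant at its lowest located minimum at ωB97M-V/def2-TZVP//B3LYP-D3(BJ)/def2-SVP in the gas phase. Solvent is something a chemist gets to pick, and two common ones were tried. Going from the gas phase to the SMD (solvation model based on density) continuum model of acetonitrile at B3LYP-D3(BJ)/def2-SVP, in electronic energy, lowers the barrier, counted from the reactant at its lowest located minimum, by 1.2 kcal/mol. Going from the gas phase to the SMD (solvation model based on density) continuum model of toluene at B3LYP-D3(BJ)/def2-SVP, in electronic energy, moves the barrier, counted from the reactant at its lowest located minimum, by 0.6 kcal/mol, which counts as about the same. Where the step ends, with the carbene `CO[C]CC1CC1` and dinitrogen apart, the calculation has a -16.0 kcal/mol reaction energy in free energy (low modes after Grimme, 1 atm) between the separate, relaxed molecules of the two sides at ωB97M-V/def2-TZVP//B3LYP-D3(BJ)/def2-SVP in the gas phase.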